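Here is the step on the board today, and you have only the drawing in front of you: `C[C:6](=O)[C:3](C)(C)[CH2:7][CH:9]=O>>C[C:6](=O)[CH2:7][C:3](C)(C)[CH:9]=O`. The forecaster thought of a single concerted swap of two carbon-carbon bonds. The forecaster reasoned that no thermal orbital path would favour such a four-center exchange.

Now read the drawing with me, and keep your eye on which atom is joined to which. C3 carries two methyl groups and is bonded to the ketone carbon C6 and to the methylene carbon C7. C7 in turn is bonded to the aldehyde carbon C9. What must change? C3-C6 breaks and C7-C9 breaks, while C3-C9 forms and C7-C6 forms. So the ketone group moves from C3 to C7, and the aldehyde group moves from C7 to C3. The reacting atoms C3, C6, C7 and C9 form a ring of four atoms at the transition state.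

What might help such a step along? The forecaster reasoned, mistakenly, that no lone pair or pi system would be placed to bridge the migrating bonds, when in fact each migrating carbon has a carbonyl pi system that can take part in bridging. In the forecaster's picture, the carbonyl groups on C6 and C9 should only modestly ease the partial radical or charge character on those carbons. The two methyl groups on C3 should add a further cost as C3 is forced toward C9. The forecaster concluded that the step would be only of formal interest.

And the shape of the saddle point? The two isomers should lie close in energy, with no strong driving force. The forecaster inferred that the transition state would be central. The two bonds to C9 should then have similar partial lengths. The two methyl groups on C3 should keep the forming bond C3-C9 a little longer than the breaking bond C7-C9.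

Now you can turn to the calculation. What follows is electronic energy at ωB97M-V/def2-TZVP on geometries from B3LYP-D3(BJ)/def2-SVP in the gas phase wherever nothing else is named, with each barrier counted from the minimum at the reactant end of the path. How high is the saddle point? Keeping the structures of the saddle point and of the minima on both sides as B3LYP-D3(BJ)/def2-SVP gave them, the barrier in electronic energy above the minimum at the reactant end of the path in the gas phase is 91.0 kcal/mol at B3LYP-D3(BJ)/def2-SVP, 90.5 kcal/mol at M06-2X/def2-TZVP and 94.5 kcal/mol at ωB97M-V/def2-TZVP. The blind forecast of 62.0 kcal/mol for the barrier in electronic energy above the minimum at the reactant end of the path at ωB97M-V/def2-TZVP//B3LYP-D3(BJ)/def2-SVP in the gas phase came out 32.5 kcal/mol too low.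

How do the two ends of the path compare? Next comes a -1.8 kcal/mol reaction energy in electronic energy between the minima at the two ends of the path at ωB97M-V/def2-TZVP//B3LYP-D3(BJ)/def2-SVP in the gas phase.

Now look at C9, the atom you were asked to watch. Take C3-C9, the new bond on that carbon. The path ends with C3-C9 at 1.53 Å at the product end of the path, and the saddle point has C3-C9 at 1.73 Å at the transition state. The forecast of 2.15 Å for C3-C9 came out 0.42 Å too long.

Next comes the bond that C9 gives up, C7-C9. The path opens with C7-C9 at 1.51 Å at the reactant end of the path, and the saddle point has C7-C9 at 1.66 Å at the transition state. The forecast of 2.05 Å for C7-C9 came out 0.39 Å too long.

And the ketone carbon? C6 trades partners in the same step, as C3-C6 breaks and C7-C6 forms. At that carbon, C3-C6 at the transition state, 1.79 Å, is longer than C7-C6, 1.72 Å. Across the two new bonds, C3-C9 at the transition state, 1.73 Å, and C7-C6, 1.72 Å, are about the same.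

Lengths are one measure of a bond, and you can also use bond orders. By bond order is meant the Wiberg bond order in the IAO basis, by charge the IAO charge, at B3LYP-D3(BJ)/def2-SVP. On the forming side, C3-C9 has made 59% of its change in bond order at the transition state, and C7-C6 has made 59% of its change in bond order. Along the path C3-C9 and C7-C6 change together. On the breaking side, C3-C6 has made 46% of its change in bond order at the transition state, and C7-C9 has made 35% of its change in bond order. The bond order of C3-C6 at the transition state, 0.51, is smaller than that of C7-C9, 0.65. What about the whole set of four? The four forming and breaking bonds have made 50% of their change in bond order on average at the transition state, with a synchronicity of 0.88 at the transition state. And the look of the transition state? The blind forecast that the transition state would be central holds: this is a central transition state.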